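Start with what sits on the reacting atoms in `ClC(Cl)(Cl)[C:8]([O:3][C@@H:4](c1cccnc1)[CH:9]=[CH2:7])=[NH:1]>>ClC(Cl)(Cl)[C:8](=[O:3])[NH:1][CH2:7]/[CH:9]=[CH:4]\c1cccnc1`: a trichloromethyl group on C8 and a pyridine ring on C4. The step drawn here, read from left to right, is a [3,3]-sigmatropic rearrangement of an allylic imidate to an amide (the Overman type).

The molecule on the left is the imidate. C8 carries the trichloromethyl group, a double bond to N1, which bears one hydrogen, and a single bond to O3. O3 leads on to C4, a stereocentre that carries one hydrogen, the pyridine ring and a vinyl group made up of C9 and C7, with C7 as the methylene end. The pyridine ring is joined through a carbon that has one ring carbon between it and the ring nitrogen.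

The molecule on the right is the amide. C8 is a carbonyl carbon bonded to O3 and to N1, and N1 bears one hydrogen and C7. N1-C7 forms and O3-C4 breaks. C8-O3 rises to a double bond and N1-C8 drops to a single bond. Along the carbon chain, C4-C9 rises to a double bond and C9-C7 drops to a single bond. C4 is no stereocentre in the amide: it is an alkene carbon with one hydrogen and the pyridine ring. As drawn, the pyridine ring and C7 stand cis on the C4-C9 double bond.

No structure was relaxed in a solvent model: each such model acts on the gas-phase geometries as they are; each barrier stands above the reactant at its lowest located minimum; the level is B3LYP-D3(BJ)/def2-SVP throughout, and the kind of energy is electronic. This step has a barrier of 27.2 kcal/mol in the gas phase and one of 26.6 kcal/mol in a conductor-like polarizable continuum model of acetonitrile; the shift with the change of medium is -0.6 kcal/mol. In the class as counted, 395 steps, the shift of the barrier has -1.9 kcal/mol as its median and -3.3 kcal/mol to -0.4 kcal/mol as the span of eight in ten; this step, itself counted, lies within that span. If a further step of this class is in question, to get the barrier in the conductor-like model of acetonitrile, take 1.9 kcal/mol off the one in the gas phase; the margin on that is 1.5 kcal/mol, the farthest that the span runs from its median; the margin takes up the spread of the shift: how near a continuum model comes to a real solvent is another matter; more than half of the median shift is margin here (1.5 kcal/mol of 1.9 kcal/mol): the direction carries to a further step, the size much less so. On the present step 27.2 kcal/mol less 1.9 kcal/mol comes out at 25.3 kcal/mol; computed in the conductor-like model of acetonitrile, the barrier is 26.6 kcal/mol; the gap, 1.3 kcal/mol, lies inside the margin; had nothing been taken off, only 0.6 kcal/mol would lie between the two: this step is served better without the rule.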